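`C[C:8]1=[CH:9][S:5][C@H:6]1F`

The bonds to settle are S5-C6, S5-C9, C8-C6 and C9-C8, in `C[C:8]1=[CH:9][S:5][C@H:6]1F>>C/[C:8]([CH:9]=[S:5])=[CH:6]\F`. The step drawn here, read from left to right, is a four-electron ring opening of a 2H-thiete. On the left sits a four-membered ring of one sulfur and three carbons. In that ring, C9-C8 is the double bond, while S5-C9, S5-C6 and C8-C6 are single. C6 carries the fluorine and one hydrogen, C8 carries the methyl group, and C9 carries one hydrogen. On the right stands an open chain, a thioaldehyde with a fluorinated alkene on its carbon. S5-C6 breaks, and the ring is gone. No new pair of atoms is joined: S5-C9 rises to a double bond, C8-C6 rises to a double bond, and C9-C8 drops to a single bond. C6 is a stereocentre in the reactant as drawn, and in the product the fluorine on C6 and the methyl group on C8 stand cis across C8-C6. Each reaction energy is taken between the reactant and the product, each at its lowest located minimum; the comparison is of electronic energies in the gas phase; the two levels differ in how the energy is computed, not in the structures: the geometries are those of B3LYP-D3(BJ)/def2-SVP. The reaction energy of this step is -7.7 kcal/mol at M06-2X/def2-TZVP, -5.9 kcal/mol at ωB97M-V/def2-TZVP, a shift of +1.8 kcal/mol. Among the 106 steps counted for this class, the shift has a median of +1.4 kcal/mol, eight of ten from +0.6 kcal/mol to +2.1 kcal/mol; this step is among those counted and lies inside that span. As to a further step of the class, its reaction energy at M06-2X/def2-TZVP plus 1.4 kcal/mol stands for the one at ωB97M-V/def2-TZVP, give or take 0.8 kcal/mol, as far as that span reaches from the median; what the margin covers is the shift's spread among the counted steps, not the error of either level; 0.8 kcal/mol of margin on a median of 1.4 kcal/mol is more than half: what carries to a further step is the direction of the shift more than its size. This step by the rule: -7.7 kcal/mol plus 1.4 kcal/mol comes to -6.3 kcal/mol, where ωB97M-V/def2-TZVP gives -5.9 kcal/mol; the difference, 0.4 kcal/mol, is inside the margin; if the 1.4 kcal/mol is left out, the gap comes to 1.8 kcal/mol.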